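Which bonds form and which break when the two molecules of this step become the two on the other side? In `FC(F)c1cccc[n:9]1` the reacting ring nitrogen N9 has a difluoromethyl group on the ring carbon next to it, and in `C[C:2](=[O:7])[O:6][OH:3]` the carbonyl carbon C2 bears a methyl group, its double bond to O7 and the peroxy unit, whose outer oxygen O3 carries H3. The product side holds `FC(F)c1cccc[n+:9]1[O-:3]` and `C[C:2]([OH:7])=[O:6]`. As drawn, from left to right, this step is an oxidation of a pyridine at nitrogen to its N-oxide by a peracid. The N-oxide on the product side carries O3, the outer oxygen of the peroxy unit, on N9, and N9-O3 is a new bond there. The drawing gives N9 a formal positive charge and O3 a formal negative one, and these cancel within the molecule. The other product is acetic acid, which holds all the atoms of the peracid apart from O3. Its hydrogen (the former H3) is bonded to O7 through the new bond H3-O7. O3-H3 breaks, and O3-O6 breaks as well. C2-O7 drops to a single bond, and O6-C2 rises to a double bond. O6, a peroxy oxygen on the reactant side, is the carbonyl oxygen on the product side. The two reaction energies told here are taken between the separate, relaxed molecules of the two sides, as the product side's energy less the reactant side's; in this class two molecules become two others; the geometries, the harmonic frequencies and the energies all come from one level, B3LYP-D3(BJ)/def2-SVP in the gas phase; 298.15 K, every species an ideal gas at 1 atm. This step has an electronic reaction energy of -25.1 kcal/mol; in free energy it stands at -23.2 kcal/mol: a correction of +1.9 kcal/mol. By itself the entropy term is +1.4 kcal/mol: no molecule is gained or lost, so little free motion is traded for vibration or back; the remaining +0.5 kcal/mol of the correction comes from zero-point energy and thermal enthalpy. Over 2,071 computed steps of every class in which two molecules become two others (up to 23 non-hydrogen atoms), the correction has a median of +1.9 kcal/mol, and four in five lie between +0.1 kcal/mol and +3.7 kcal/mol; without a class to go by, the estimate is the electronic reaction energy plus 1.9 kcal/mol, give or take 1.8 kcal/mol. A step run backwards has the opposite correction, though, so that estimate holds only for steps like those counted. Among 58 counted steps of this class the median correction is +1.0 kcal/mol; +0.8 kcal/mol to +1.7 kcal/mol holds four in five; this step's own correction lies over that range. With the class known, add 1.0 kcal/mol to a further step's electronic reaction energy to get the one in free energy, with a margin of 0.7 kcal/mol (how far that range reaches from its median); what the margin covers is the correction's spread, not the error of a reaction energy. On this step the rule by the count of molecules gives -23.2 kcal/mol, which is the computed value to the tenth. Worked with the class's median, -25.1 kcal/mol plus 1.0 kcal/mol comes to -24.1 kcal/mol, 0.9 kcal/mol from the computed -23.2 kcal/mol, outside the class's margin of 0.7 kcal/mol; of the two the rule by the count of molecules lands nearer.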